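`CN(C)C(=O)[CH:2]=[N+:9]=[N-:6].C1CC1[C:7]#[CH:4]>>CN(C)C(=O)[C@H:2]1[N:9]=[N:6][CH:4]=[C:7]1C1CC1`

`[CH2:2]=[N+:9]=[N-:6].C1CC1[C:7]#[CH:4]>>C1CC1[C:7]1=[CH:4][N:6]=[N:9][CH2:2]1`

Taken from left to right as drawn, each of the two reactions is a 1,3-dipolar cycloaddition of a diazo compound to an alkyne.

Same in the dimethylcarbamoyl member and the hydrogen member: the alkyne on the left-hand side, with a three-membered carbon ring on C7 and a hydrogen on C4. Its partner on the left is the diazo compound, a chain C2, N9, N6 with a positive formal charge on N9 and a negative one on N6. The right-hand side of each reaction is one neutral molecule holding a five-membered ring of C2, N9, N6, C4 and C7.

New on the right, in both reactions: the single bonds C2-C7 and N6-C4. Gone: the formal charges, plus one bond's worth of C2-N9, drawn double on the left and single on the right, and one of C7-C4, drawn triple on the left and double on the right.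

The one changed group sits on C2, an atom whose bonds change. The dimethylcarbamoyl member has the dimethylcarbamoyl group there, joined through its carbonyl carbon, and the hydrogen member has a hydrogen. That holds on both sides. On the right, the group also stands next to C7, through the new bond. The group's oxygen and nitrogen lie one atom further off from C2, and its two methyl groups further still.

Reactants and products keep their gas-phase structures, and the solvent model is applied to these in a single-point calculation; neither the kind of energy nor the level changes: each number is an electronic reaction energy at B3LYP-D3(BJ)/def2-SVP; a difference of 1.0 kcal/mol or less is too close to call; above that, the lower reaction energy is the more negative or less positive one; for both members the reaction energy is taken between the separate, relaxed molecules of the two sides, right-hand side less left-hand side.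

Taken in the gas phase, the reaction energy is -50.3 kcal/mol in the dimethylcarbamoyl member's case and -54.1 kcal/mol in the hydrogen member's; the hydrogen member's reaction energy is the lower of the two, by 3.8 kcal/mol.

The dimethylcarbamoyl member's reaction energy in a conductor-like polarizable continuum model of toluene amounts to -49.7 kcal/mol, the hydrogen member's to -55.3 kcal/mol: a difference of 5.6 kcal/mol, and the hydrogen member lies lower.

Run the hydrogen member's reaction forwards and the dimethylcarbamoyl member's backwards, on paper: the energy of that exchange is the hydrogen member's reaction energy less the dimethylcarbamoyl member's.

Putting the conductor-like model of toluene in place of the gas phase shifts the dimethylcarbamoyl member's reaction energy by +0.6 kcal/mol and the hydrogen member's by -1.2 kcal/mol; the difference reads -3.8 kcal/mol in the gas phase and -5.6 kcal/mol in the conductor-like model of toluene and so changes by 1.8 kcal/mol.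

For 566 counted pairs from 491 reactions of the class, a reaction energy shifts by 0.5 kcal/mol in the median, a difference by 0.3 kcal/mol (sizes only); eight in ten differences change by 0.8 kcal/mol at most; 448 pairs can be ranked in the gas phase, and in the conductor-like model of toluene the ranking is unchanged in 416, reversed in none and lost, as too close, in 32; this pair is one of the pairs counted for the class.

In the case of one more pair from this class, estimate the difference in the conductor-like model of toluene by the one in the gas phase; eight times out of ten the two lie within 0.8 kcal/mol; the ranking is kept in 416 of 448 ranked pairs; single reaction energies are shifted more, but less than twice as much: 0.5 kcal/mol against 0.3 kcal/mol in the median; the 0.8 kcal/mol reflects how the differences scatter, not how accurate the continuum model is.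

In this pair the difference changes by 1.8 kcal/mol, outside the rule's 0.8 kcal/mol; in the gas phase as in the conductor-like model of toluene, the lower reaction energy belongs to the hydrogen member.

How often such an estimate holds was counted on some computed cases of the class; for further cases it may hold less often.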